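`C[S@@:4](=[O:5])[C@:9](C)(c1ccc([N+](=O)[O-])cc1)[CH3:3]`

Reactant side, straight off the drawing: S4 carries a methyl group and O5 and is bonded to C9, and C9 also carries a plain methyl group, the methyl carbon C3 and a phenyl ring with a nitro group para to C9, all in `C[S@@:4](=[O:5])[C@:9](C)(c1ccc([N+](=O)[O-])cc1)[CH3:3]`. The products are `C[S:4][OH:5]` and `C[C:9](c1ccc([N+](=O)[O-])cc1)=[CH2:3]`.

The step drawn here, read from left to right, is a sulfoxide syn elimination.

H3 starts on C3, and C9 has a second methyl group with hydrogens of its own; the drawn step uses C3. H3 passes from C3 to O5: the H3-C3 bond breaks and the H3-O5 bond forms. The C9-S4 bond breaks, which separates the sulfur fragment from the carbon fragment. C3-C9 rises to a double bond. O5 is drawn doubly bonded to S4 in the reactant and singly bonded to S4 in the sulfur product, where O5 also carries the former H3. That sulfur product is a sulfenic acid, with a methyl group on S4, S4 on O5 and O5 on H3. S4 is drawn as a stereocentre in the reactant and has two neighbours in the product. The carbon product is an alkene: C9 carries the other methyl group and the nitrophenyl ring, and C3 is a methylene end.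

A solvent model enters by single points alone, on the geometries optimised in the gas phase; barriers are heights above the reactant at its lowest located minimum; the barriers told here are electronic energies, all at B3LYP-D3(BJ)/def2-SVP. This step's barrier is 18.9 kcal/mol in the gas phase and 20.8 kcal/mol in a conductor-like polarizable continuum model of acetonitrile; the shift with the change of medium is +1.9 kcal/mol. Looking at all 106 counted steps of this class, the same change of medium shifts the barrier by +2.0 kcal/mol in the median, and by +0.8 kcal/mol to +3.0 kcal/mol in eight of ten; this step, itself counted, lies within that span. Where a further step of this class comes in, the barrier in the gas phase plus 2.0 kcal/mol serves as the estimate of the one in the conductor-like model of acetonitrile; the margin that goes with the estimate is 1.2 kcal/mol, the span's greatest distance from the median; the margin is as wide as the shift scatters in the class and says nothing of a model's accuracy; with 1.2 kcal/mol of margin on 2.0 kcal/mol, eight cases of ten share the sign of the shift, while its size runs from +0.8 kcal/mol to +3.0 kcal/mol. Worked through for this step, 18.9 kcal/mol plus 2.0 kcal/mol equals 20.9 kcal/mol; in the conductor-like model of acetonitrile the calculation finds 20.8 kcal/mol, a distance of 0.1 kcal/mol, inside the margin; had nothing been added, 1.9 kcal/mol would lie between the two. This step's gas-phase barrier is better taken from ωB97M-V/def2-TZVP, which on the same geometries gives 34.0 kcal/mol.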